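Three bonds are at stake in `CC(C)([N+](=O)[O-])[C:8]#[CH:1].C[B:7](Cl)[Cl:6]>>CC(C)([N+](=O)[O-])/[C:8](=[CH:1]/[B:7](C)Cl)[Cl:6]`: C1-B7 and C8-Cl6 form, and B7-Cl6 breaks. As drawn, from left to right, this step is a haloboration of an alkyne, boron and the halogen adding to one side over four centres.

The two partners are the alkyne `[CH:1]#[C:8]C(C)(C)[N+](=O)[O-]` and the boron compound `C[B:7](Cl)[Cl:6]`. On the left, B7 carries a methyl group and two chlorines. On the right, B7 carries the methyl group, one chlorine and C1. C1 is the terminal alkyne carbon and keeps its hydrogen. Cl6 moves from B7 to C8, the alkyne carbon joined to the carbon that bears two methyl groups and the nitro group. These groups are drawn alike on both sides of the arrow. C1-C8 is drawn triple on the left and double on the right. Two matters are open: the place of the transition state on the path, and the sequence of the bond changes.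

Unless something else is named, barriers are counted from the complex of the two partners and given in electronic energy, in the gas phase, at B3LYP-D3(BJ)/def2-SVP. The bond orders are of Wiberg's kind, in the IAO basis.

The atoms to watch along the path are C1, B7, C8 and Cl6. Once 25% of the stretch of the path in which the bonds change lies behind, the electronic energy at B3LYP-D3(BJ)/def2-SVP in the gas phase has come to 19.4 kcal/mol above the complex of the two partners; C1-B7 measures 1.76 Å (bond order 0.57), C8-Cl6 measures 2.62 Å (0.09), B7-Cl6 measures 1.92 Å (0.84).

Where does the transition state lie? The transition state comes at 30% of the stretch of the path in which the bonds change. The computed climb to it comes out as a 19.9 kcal/mol barrier above the complex of the two partners, in electronic energy at B3LYP-D3(BJ)/def2-SVP in the gas phase. Beside that stands a 22.0 kcal/mol barrier above the complex of the two partners, in electronic energy at ωB97M-V/def2-TZVP//B3LYP-D3(BJ)/def2-SVP in the gas phase.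

How far have the bond changes at B7, C1 and C8 come at that saddle point? Judged by how far the bond changes have come at the transition state, 39% on average (under 40% early, over 60% late), the transition state is early; the per cent of the stretch says where it lies on the way, which is another measure.

C1-B7 and C8-Cl6 are the two new bonds, so which of them has come further at the transition state? C1-B7 is further along than C8-Cl6 at the transition state. The bond that breaks can be set beside the first of these: at the transition state, B7-Cl6 is less advanced than C1-B7.

Do the bonds change together or one after the other? Along the path C1-B7 changes before C8-Cl6, and along the path B7-Cl6 and C8-Cl6 change together. The path has a single stage.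

Where does each of the three bonds reach the middle of its change? C1-B7 reaches half of its change at 23% of the stretch of the path in which the bonds change, C8-Cl6 reaches half of its change at 41% of that stretch, and B7-Cl6 reaches half of its change at 41% of that stretch.

Cl6 and its two neighbours on the drawing, B7 and C8, are the atoms to look at next. Once 74% of the stretch of the path in which the bonds change lies behind, the electronic energy at B3LYP-D3(BJ)/def2-SVP in the gas phase has come to 7.0 kcal/mol below the complex of the two partners; C1-B7 measures 1.58 Å (bond order 0.95), C8-Cl6 measures 1.79 Å (0.97), B7-Cl6 measures 2.65 Å (0.11).

From the point at 74% of that stretch the energy has 6.4 kcal/mol yet to fall to the minimum at the product end of the path. The step as computed has a -13.4 kcal/mol reaction energy between the minima at the two ends of the path, in electronic energy at B3LYP-D3(BJ)/def2-SVP in the gas phase.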